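`CC(=O)[C:2](C(C)=O)=[S+:9][O-:1].C[C:5]#[C:4]Br`

The ring in which the bonds change has five atoms, C2, S9, O1, C4 and C5, and it closes in the reaction `CC(=O)[C:2](C(C)=O)=[S+:9][O-:1].C[C:5]#[C:4]Br>>CC(=O)[C:2]1(C(C)=O)[S:9][O:1][C:4](Br)=[C:5]1C`. The step drawn here, read from left to right, is a 1,3-dipolar cycloaddition of a sulfine (a thiocarbonyl oxide) to an alkyne. Partner A is `CC(=O)[C:2](=[S+:9][O-:1])C(C)=O`, which bears O1, C2 and S9, and partner B is `C[C:5]#[C:4]Br`, which bears C4 and C5.

In the drawing, C2 carries two acetyl groups and a double bond to S9, which bears the formal positive charge; O1, attached to S9, bears the formal negative charge. In the other molecule, C5 carries a methyl group, C4 carries a bromine atom, and a triple bond joins the two carbons. Two bonds form: C2-C5 and O1-C4. The drawn C2-S9 double bond drops to a single bond, and C5-C4 ends as a double bond in the ring. Both acetyl groups stay on C2 in the product, and the methyl group and the bromine atom stay on their carbons, which are now ring atoms.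

What separates the reacting atoms at the transition state? The optimised structure has 2.30 Å for C2-C5 and 2.07 Å for O1-C4 at the transition state. Next come C2-C5 at 1.52 Å at the product end of the path and O1-C4 at 1.35 Å.

By bond order is meant the Wiberg bond order in the IAO basis, by charge the IAO charge, at B3LYP-D3(BJ)/def2-SVP. How far has each new bond come, and has one of them moved further than the other? C2-C5 stands at 30% of its change in bond order at the transition state, and O1-C4 stands at 31% of its change in bond order. O1-C4 and C2-C5 are about equally far along at the transition state, with a synchronicity of 0.98 at the transition state. The bonds already present in the ring show a C2-S9 bond order of 1.26 at the transition state, a C5-C4 bond order of 2.34 and an S9-O1 bond order of 1.18. Where does this point lie between the two ends? This is an early transition state, and the path has a single stage.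

Which partner gives electrons as the ring closes? Partner B has given up 0.10 e of charge at the transition state, and partner A has taken up 0.10 e of charge at the transition state. The frontier orbitals of the two molecules stand beside these charges: the gap from the HOMO of partner A to the LUMO of partner B at B3LYP-D3(BJ)/def2-SVP, 7.7 eV, is larger than the gap from the HOMO of partner B to the LUMO of partner A at B3LYP-D3(BJ)/def2-SVP, 3.1 eV.

How high is the climb to this point? The level is ωB97M-V/def2-TZVP//B3LYP-D3(BJ)/def2-SVP in the gas phase, the energies are given in electronic energy and a barrier is counted from the complex of the two partners, unless something else is named. The calculation gives a barrier that comes to 29.4 kcal/mol in electronic energy above the complex of the two partners at ωB97M-V/def2-TZVP//B3LYP-D3(BJ)/def2-SVP in the gas phase.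

What does it cost, in electronic energy, to bend each partner into shape? The electronic distortion energy of partner B at B3LYP-D3(BJ)/def2-SVP in the gas phase, 14.2 kcal/mol, is larger than that of partner A, 12.4 kcal/mol. The 12.4 kcal/mol of electronic energy to distort partner A, the 14.2 kcal/mol of electronic energy to distort partner B and the electronic interaction energy of -14.0 kcal/mol between them add up to the barrier of 12.6 kcal/mol in electronic energy above the separated molecules at B3LYP-D3(BJ)/def2-SVP in the gas phase.

Where does the step end, once the ring is closed? The path finishes with a reaction energy that comes to -48.2 kcal/mol in electronic energy between the minima at the two ends of the path at ωB97M-V/def2-TZVP//B3LYP-D3(BJ)/def2-SVP in the gas phase.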